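`C[Si](C)(C)O/[CH:9]=[CH:5]/[CH2:6][N:8]=[N+:1]=[N-:4]>>C[Si](C)(C)O[C@@H:9]([CH:5]=[CH2:6])[N:4]=[N+:1]=[N-:8]`

`CC(C)(C)/[CH:9]=[CH:5]/[CH2:6][N:8]=[N+:1]=[N-:4]>>CC(C)(C)[C@@H:9]([CH:5]=[CH2:6])[N:4]=[N+:1]=[N-:8]`

Each of the two reactions drawn here, read from left to right, is a [3,3]-sigmatropic shift of an allylic azide (Winstein rearrangement).

One swap separates the two structures: the group on C9 is trimethylsiloxy in the trimethylsiloxy member and tert-butyl in the tert-butyl member. The trimethylsiloxy group is bonded to C9 through its oxygen, the tert-butyl group through its quaternary carbon. The rest of the drawing is shared. Each reactant is an allylic azide with a three-carbon chain: C6 is a methylene carrying the azide through N8, C5 has one hydrogen and is double-bonded to C9, and C9 holds one hydrogen and the varied group. Keep the azide straight: it runs N8, N1, N4, with N1 in the centre and N4 as the open end. In both members N4-C9 forms and N8-C6 breaks. C5-C9 drops to a single bond and C6-C5 rises to a double bond. The varied group therefore sits directly on an atom that gains a bond, C9, and one atom along from C5. In each product, C5 and C6 make a terminal vinyl group and N8 is the open end of the azide. C9 is now a saturated stereocentre carrying hydrogen, the varied group, the vinyl group and the azide through N4.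

One set of geometries, from B3LYP-D3(BJ)/def2-SVP, serves both kinds of energy, and the harmonic frequencies come from there too; every barrier below is computed at B3LYP-D3(BJ)/def2-SVP in the gas phase; both members' barriers are counted from the reactant at its lowest located minimum; no lower barrier is named where the two lie within 1.0 kcal/mol; a free energy here means 298.15 K and an ideal gas at 1 atm for every molecule.

In electronic energy one finds a barrier of 21.0 kcal/mol for the trimethylsiloxy member and of 23.5 kcal/mol for the tert-butyl member, a gap of 2.5 kcal/mol with the trimethylsiloxy member as the lower.

For the trimethylsiloxy member the barrier in free energy is 21.6 kcal/mol, for the tert-butyl member it is 24.1 kcal/mol: the two lie 2.5 kcal/mol apart, and the trimethylsiloxy member has the lower barrier.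

Between electronic energy and free energy the two barriers move by +0.6 kcal/mol (the trimethylsiloxy member) and +0.6 kcal/mol (the tert-butyl member): taken as the tert-butyl member's barrier less the trimethylsiloxy member's, the gap is +2.5 kcal/mol before the change and after, the same to the tenth.

For the 107 pairs counted in this class, which 83 reactions make up, the median size of a barrier's move is 0.1 kcal/mol, that of a gap's move 0.3 kcal/mol; 0.6 kcal/mol or less is the move of eight gaps in ten; the order that is called in electronic energy, in 93 pairs, stands in free energy in 88, is turned round in none and is too close to call in 5; the count takes in this pair too.

For a further pair of this class, the gap in electronic energy carries over to free energy as it is, within 0.6 kcal/mol in eight cases of ten; a single barrier moves no further here than a gap: 0.1 kcal/mol in the median against 0.3 kcal/mol; these numbers leave aside how near the harmonic treatment comes to the truth.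

The gap of this pair moves by 0.0 kcal/mol, which lies within the 0.6 kcal/mol that covers eight cases of ten; the order of the two holds, with the trimethylsiloxy member the lower in electronic energy as in free energy.

How often such an estimate holds was counted on some computed cases of the class; for further cases it may hold less often.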